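Let us start with what sits on the reacting atoms, and you can read all of it from the drawing: `C[C:8]1=[CH:7][C@@H:6](c2ccncc2)[O:1]1>>C[C:8](/[CH:7]=[CH:6]/c1ccncc1)=[O:1]`. The step drawn here, read from left to right, is a four-electron ring opening of a 2H-oxete.

Take the reactant. It has a four-membered ring of one oxygen and three carbons; going round it, you meet O1, C8, C7 and C6, and C6 is bonded back to O1. C8 and C7 share the one double bond of this ring. What does C8 carry? A methyl group, and it is bonded to O1 as well, so this carbon of the double bond bears an oxygen. And C7? It carries one hydrogen, with the ring bonds to C8 and C6 beside it. C6 is the saturated carbon of the ring. It bears one hydrogen and a pyridine ring, attached through the carbon opposite the pyridine nitrogen, and it is the one stereocentre of the molecule as drawn. O1 carries no group of its own: its two bonds are the ring bonds to C6 and C8.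

Which bonds change? O1-C6 breaks, and the four-membered ring is open. O1-C8 rises to a double bond. C7-C6 rises to a double bond. C8-C7 drops to a single bond. No atom enters or leaves, and the methyl group and the pyridine ring stay on their carbons.

What do you have in the product? An open-chain ketone: O1 is now the carbonyl oxygen on C8, and the new double bond C7-C6 is drawn trans, with the pyridine ring on C6 and the carbonyl carbon C8 on C7 at opposite sides of it.

In this class one molecule passes through the saddle point; level, geometries and harmonic frequencies: B3LYP-D3(BJ)/def2-SVP; an ideal gas, 298.15 K, 1 atm; barriers count from the reactant at its lowest located minimum. A Gibbs free energy of activation adds to the electronic barrier the changes in zero-point energy, thermal enthalpy and, times minus the temperature, entropy. 19.9 kcal/mol in electronic energy, 18.6 kcal/mol in free energy: a correction of -1.3 kcal/mol. Over 212 counted reactions of the class: a median of -1.9 kcal/mol, -2.6 kcal/mol to -1.0 kcal/mol for four in five; here it lies inside that range. Among these reactions a correction of -1.9 kcal/mol brought the electronic barrier to the one in free energy, within a margin of 0.9 kcal/mol, in at least four cases in five. What the median correction gives here, 18.0 kcal/mol, misses the computed 18.6 kcal/mol by 0.6 kcal/mol: inside the margin.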